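`CN=[C:3]=[N:5]C1OCCO1.C[C:9](=[O:6])[OH:2]`

For someone who plans couplings, the first thing on the page is the pair of groups around C3. C3 is the central carbon of the carbodiimide, with a nitrogen on each side: one nitrogen carries a methyl group, and N5 carries a ring through the carbon between that ring's two oxygens. The ring has five atoms. In the acid, C9 carries a methyl group, O6 is double-bonded to C9, and H2 sits on O2. The step as drawn is `CN=[C:3]=[N:5]C1OCCO1.C[C:9](=[O:6])[OH:2]>>C/N=[C:3](/[NH:5]C1OCCO1)[O:6][C:9](C)=[O:2]`. The step drawn here, read from left to right, is an addition of a carboxylic acid to a carbodiimide over a ring of six, giving the O-acylisourea.

From the drawing, N5-H2 and C3-O6 form and O2-H2 breaks. O6-C9 drops to a single bond, C9-O2 rises to a double bond, and N5-C3 drops to a single bond. The nitrogen with the methyl group stays double-bonded to C3.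

The forecaster reasoned that O6 would attack C3 as the electrophilic centre, and that H2 would move from O2 to N5. It pictured both events in one cyclic arrangement, where each should reinforce the other. The forecaster argued that this arrangement would avoid any build-up of charge. It reasoned that a basic nitrogen and a good proton donor would help as well. The forecaster judged the barrier from these points alone. The forecaster expected O2-H2 to change before C3-O6 because protonation at N5 should activate C3 toward O6. It expected the transition state to be central, with H2 roughly midway and the carbon-oxygen bond partly formed. It expected one stage too, a single continuous descent from the one saddle with no plateau.

Energies are given in electronic energy at B3LYP-D3(BJ)/def2-SVP in the gas phase, unless something else is named, and a barrier is counted from the complex of the two partners. By bond order is meant the Wiberg bond order in the IAO basis. H2 and O6 are the atoms to watch: at 3% of the stretch of the path in which the bonds change the electronic energy at B3LYP-D3(BJ)/def2-SVP in the gas phase is 5.7 kcal/mol above the complex of the two partners, with N5-H2 at 1.65 Å (bond order 0.17), C3-O6 at 2.45 Å (0.03), O2-H2 at 1.01 Å (0.68).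

Where does the transition state lie? The transition state comes at 42% of the stretch of the path in which the bonds change. As to its place on the way, the blind forecast that the transition state would be central holds: judged by how far the bond changes have come at the transition state, 51% on average (under 40% early, over 60% late), the transition state is central; the per cent of the stretch says where it lies on the way, which is another measure.

How high is that saddle? The calculation gives a barrier in electronic energy above the complex of the two partners at ωB97M-V/def2-TZVP//B3LYP-D3(BJ)/def2-SVP in the gas phase that comes to 18.5 kcal/mol. The path's own barrier is a barrier in electronic energy above the complex of the two partners at B3LYP-D3(BJ)/def2-SVP in the gas phase that comes to 16.8 kcal/mol. The blind forecast of 15.0 kcal/mol for the barrier in electronic energy above the complex of the two partners at B3LYP-D3(BJ)/def2-SVP in the gas phase lies 1.8 kcal/mol under the calculated value and counts as a hit.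

Do N5-H2, C3-O6 and O2-H2 change together or one after the other? Along the path N5-H2 and O2-H2 change together, and along the path C3-O6 lags behind N5-H2. O2-H2 is half changed at 38% of the stretch of the path in which the bonds change, while C3-O6 is half changed at 61% of that stretch. The blind forecast that O2-H2 would change before C3-O6 along the path holds: along the path O2-H2 changes before C3-O6.

Now the shape of the path. The forecast that the path would run in one stage holds: the path has a single stage.

C3-O6 is the bond to look at next: at 76% of the stretch of the path in which the bonds change the electronic energy at B3LYP-D3(BJ)/def2-SVP in the gas phase is 10.2 kcal/mol above the complex of the two partners, with N5-H2 at 1.03 Å (bond order 0.77), C3-O6 at 1.68 Å (0.63), O2-H2 at 1.66 Å (0.11). The point at 76% of that stretch is not the path's end: its energy stands 13.4 kcal/mol above the minimum at the product end of the path. Last comes a reaction energy in electronic energy between the minima at the two ends of the path at B3LYP-D3(BJ)/def2-SVP in the gas phase that comes to -3.2 kcal/mol.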